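What can be read off the drawing before any number is asked for? The reactant is `CN(C=O)/N=C/O`, with labels `C[N:1](/[N:6]=[CH:7]/O)[CH:5]=O`. N1 carries a methyl group, the formyl carbon C5 and the neighbouring nitrogen N6. N6 is doubly bonded to C7, and C7 bears a hydroxyl group and a hydrogen. The product is `C/[N:1]=[N:6]/[CH:7](O)[CH:5]=O`. There the formyl group sits on C7, next to the hydroxyl group, and N1 keeps only its methyl group and N6. So the bond N1-C5 breaks and the bond C5-C7 forms. N1-N6 rises to a double bond, and C7-N6 drops to a single bond. The reacting atoms N1, N6, C7 and C5 make a ring of four atoms at the transition state.

What would one expect from this alone? The forecaster reasoned that the formyl carbon could not exist as a free species (a mistake, since the formyl radical and cation are both known in the gas phase), and it reasoned that an ionic fragmentation would cost too much, so the path should run in one stage through the cyclic arrangement. The forecaster argued that so small a ring would give poor overlap and that the stabilisation of the amide-like bond would be spent on the way, so the barrier should be high. It thought that the amide-like bond must loosen before C5 could reach C7, so N1-C5 should change before C5-C7. The forecaster expected the transition state to lie midway between the two ends.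

Two conventions have to be fixed before anything can be checked. On energies, what follows is electronic energy at B3LYP-D3(BJ)/def2-SVP in the gas phase wherever nothing else is named, with each barrier counted from the minimum at the reactant end of the path. On bonds, by bond order is meant the Wiberg bond order in the IAO basis.

Where do the migrating carbon and its two partners stand on the lower part of the climb? The computed path shows that at 26% of the stretch of the path in which the bonds change the electronic energy at B3LYP-D3(BJ)/def2-SVP in the gas phase is 36.0 kcal/mol above the minimum at the reactant end of the path, with C5-C7 at 2.25 Å (bond order 0.08), N1-C5 at 1.41 Å (1.07).

The next thing to know is the top of the path, and what the same two bonds look like there. In the calculation, at 54% of that stretch the energy is 62.8 kcal/mol, with C5-C7 at 1.80 Å (bond order 0.59), N1-C5 at 1.60 Å (0.72). A sceptic asks which of the two bonds has come further at this point: at the transition state, C5-C7 is further along than N1-C5.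

Does that fix a sequence for the whole path? The midpoints of the two changes are what has to be known. For the new bond, C5-C7 is half changed at 49% of the stretch of the path in which the bonds change; for the old one, N1-C5 is half changed at 59% of that stretch. As to the sequence, the blind forecast that N1-C5 would change before C5-C7 along the path has the numbers leaning against it: they put C5-C7 ahead, though not by enough on every measure for a firm call.

How high is the climb, then? The path's own level yields a barrier of 62.8 kcal/mol in electronic energy above the minimum at the reactant end of the path at B3LYP-D3(BJ)/def2-SVP in the gas phase. A second level on the same geometries returns a barrier of 60.6 kcal/mol in electronic energy above the minimum at the reactant end of the path at ωB97M-V/def2-TZVP//B3LYP-D3(BJ)/def2-SVP in the gas phase. Against the first of these values, the blind forecast of 40.0 kcal/mol for the barrier in electronic energy above the minimum at the reactant end of the path at B3LYP-D3(BJ)/def2-SVP in the gas phase was 22.8 kcal/mol too low.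

Two questions remain, the place of the top and the number of stages. The blind forecast that the transition state would be central holds: judged by how far the bond changes have come, the transition state is central. On the course of the path, the forecast that the path would run in one stage holds: the path has a single stage.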